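`C=C/[CH:2]=[CH:6]\[CH:4]=[CH:8]/[CH2:1]F>>C=C[CH2:2]/[CH:6]=[CH:4]\[CH:8]=[CH:1]\F`

`C=C/[CH:2]=[CH:6]\[CH:4]=[CH:8]/[CH2:1]c1ccoc1>>C=C[CH2:2]/[CH:6]=[CH:4]\[CH:8]=[CH:1]\c1ccoc1`

Taken from left to right as drawn, each of the two reactions is a [1,5]-sigmatropic hydrogen shift.

The fluoro member and the 3-furyl member share one open carbon chain of seven atoms, and the named atoms C1, C8, C4, C6 and C2 stand in that sequence along it. On the left-hand side of each reaction, the chain is a triene with a vinyl group on C2. C6-C2 and C8-C4 are double bonds, and C1 is a saturated carbon that carries H1, one other hydrogen and the varied group. On the right-hand side, C2 is the saturated carbon and carries the former H1. The right-hand side has the H1-C2 bond, which is absent on the left, and the H1-C1 bond is lost. C1-C8 rises to a double bond, and so does C4-C6. C6-C2 drops to a single bond, and so does C8-C4. The one group changed is the substituent on C1: a fluorine atom in the fluoro member and a 3-furyl ring in the 3-furyl member. On both sides it stands directly on C1, an atom whose bonds change. That atom is saturated on the left-hand side and doubly bonded to C8 on the right-hand side. C2 lies four bonds from C1 along the chain.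

Both reaction energies are defined alike: the difference between the reactant and the product, each at its lowest located minimum, with the left-hand side subtracted; a difference of 1.0 kcal/mol or less is too close to call; above that, the lower reaction energy is the more negative or less positive one; the reaction energies compared are electronic ones, for the gas phase; at neither level is a structure relaxed again: reactants and products stand as optimised at B3LYP-D3(BJ)/def2-SVP.

At B3LYP/def2-SVP the fluoro member shows a reaction energy of 4.0 kcal/mol, the 3-furyl member one of -0.5 kcal/mol; the two differ by 4.5 kcal/mol, with the 3-furyl member the lower.

The reaction energies at B3LYP-D3(BJ)/def2-SVP are 3.5 kcal/mol (the fluoro member) and 0.1 kcal/mol (the 3-furyl member); the difference comes to 3.4 kcal/mol, and the lower value belongs to the 3-furyl member.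

The difference, the 3-furyl member's reaction energy less the fluoro member's, is what a formal exchange would cost or give: the 3-furyl member's reaction forwards together with the fluoro member's backwards.

From B3LYP/def2-SVP to B3LYP-D3(BJ)/def2-SVP, -0.5 kcal/mol is the shift of the fluoro member's reaction energy and +0.6 kcal/mol that of the 3-furyl member's: the difference goes from -4.5 kcal/mol to -3.4 kcal/mol, a change of 1.1 kcal/mol.

For this class the count runs over 243 pairs, which draw on 139 reactions: a reaction energy shifts by 0.7 kcal/mol in the median, a difference by 0.4 kcal/mol (sizes only); eight in ten differences change by 1.1 kcal/mol at most; of 134 pairs with a lower member at B3LYP/def2-SVP, that member is still the lower at B3LYP-D3(BJ)/def2-SVP in 117, the other one in 2, and the call is too close in 15; the pairs counted for the class include this pair.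

If a further pair from the class is to be judged, the difference at B3LYP/def2-SVP is kept as the estimate at B3LYP-D3(BJ)/def2-SVP, with 1.1 kcal/mol either way covering eight cases out of ten; of the 134 ranked pairs the ranking survives in 117; one reaction energy alone shifts by 0.7 kcal/mol in the median, more than the 0.4 kcal/mol of a difference but short of double; the 1.1 kcal/mol reflects how the differences scatter, not how accurate either level is.

Held against that rule, this pair's difference changes by 1.1 kcal/mol, within the rule's 1.1 kcal/mol; the ranking is the same both times: the 3-furyl member lies lower at B3LYP/def2-SVP and at B3LYP-D3(BJ)/def2-SVP.

How often such an estimate holds was counted on some computed cases of the class; for further cases it may hold less often.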